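The question is which bonds are new and which are gone, and between which atoms, in the step `C[N:1]=[C:3]=Nc1ccc(F)cc1.[O:8]=[CH:4][OH:5]>>C[NH:1]/[C:3](=N/c1ccc(F)cc1)[O:8][CH:4]=[O:5]`. In `C[N:1]=[C:3]=Nc1ccc(F)cc1`, C3 is the carbon between the two nitrogens and carries no hydrogen; N1 carries a methyl group, and the other nitrogen carries a phenyl ring with fluorine para to that nitrogen. In formic acid, `[O:8]=[CH:4][OH:5]`, C4 carries one hydrogen, O8 is the carbonyl oxygen on C4, and O5 is the hydroxyl oxygen, with H5 on it. As drawn, from left to right, this step is an addition of a carboxylic acid to a carbodiimide over a ring of six, giving the O-acylisourea. The one product is `C[NH:1]/[C:3](=N/c1ccc(F)cc1)[O:8][CH:4]=[O:5]`. Two bonds form: N1-H5 and C3-O8. One bond breaks: O5-H5, and H5 passes from O5 to N1. N1-C3 drops to a single bond, O8-C4 drops to a single bond, and C4-O5 rises to a double bond. In the product, C3 has three neighbours: N1, O8 and the nitrogen of the aryl group, to which it is double-bonded. N1 bears the methyl group, the former H5 and C3. O8 links C3 to a formyl group, whose carbonyl oxygen is O5. The energies are electronic, in the gas phase; reaction energies are differences between the separate, relaxed molecules of the two sides; the two levels differ in how the energy is computed, not in the structures: the geometries are those of B3LYP-D3(BJ)/def2-SVP. At B3LYP/def2-SVP this step's reaction energy is -15.3 kcal/mol; at B3LYP-D3(BJ)/def2-SVP it is -20.2 kcal/mol; that is a shift of -4.9 kcal/mol. Over 71 counted steps of this class, shifts run from -6.2 kcal/mol to -4.8 kcal/mol in eight cases of ten, with a median of -5.4 kcal/mol; not among those counted, this step lies inside that span. For a further step of this class, its reaction energy at B3LYP/def2-SVP less 5.4 kcal/mol stands for the one at B3LYP-D3(BJ)/def2-SVP, with a margin of 0.8 kcal/mol, that span's farthest reach from its median; what the margin covers is the shift's spread among the counted steps, not the error of either level. Worked on this step, -15.3 kcal/mol less 5.4 kcal/mol makes -20.7 kcal/mol; at B3LYP-D3(BJ)/def2-SVP the calculation gives -20.2 kcal/mol, a gap of 0.5 kcal/mol, inside the margin; taken over unchanged, the value at B3LYP/def2-SVP would lie 4.9 kcal/mol from the one at B3LYP-D3(BJ)/def2-SVP.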